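Let us start with what is on the board: `COC[C:2](=[CH2:4])[CH2:8][Se@:3](C)=[O:5]>>COC[C:2]([CH2:4][O:5][Se:3]C)=[CH2:8]`. On the left, Se3 carries a methyl group and O5, and it is joined to the methylene carbon C8. C8 sits on C2, which bears the methoxymethyl group and is double-bonded to the methylene end C4.

The step drawn here, read from left to right, is a [2,3]-sigmatropic rearrangement of an allylic sulfoxide or selenoxide (the Mislow-Evans type).

Reading across the arrow, we see that C4-O5 forms and C8-Se3 breaks. C2-C8 rises to a double bond, while C4-C2 and Se3-O5 each drop to a single bond. The reacting atoms make a ring of five atoms at the transition state.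

How high should this climb be? The forecaster reasoned that the polarised selenium-oxygen unit would make O5 a strong internal nucleophile. It reasoned that a long and weak C8-Se3 bond should stretch easily. It expected these two features to make the rearrangement facile. The forecaster reasoned that the new carbon-oxygen bond should be considerably stronger than the carbon-selenium bond it replaces. It reasoned that the selenium-oxygen double bond should be weak and highly charge separated. One would then expect a clearly exothermic step.

Before we write any energy, the level is ωB97M-V/def2-TZVP//B3LYP-D3(BJ)/def2-SVP in the gas phase, the energies are given in electronic energy and a barrier is counted from the reactant at its lowest located minimum, unless something else is named. The calculation gives a barrier of 20.0 kcal/mol in electronic energy above the reactant at its lowest located minimum at ωB97M-V/def2-TZVP//B3LYP-D3(BJ)/def2-SVP in the gas phase. On the height of the climb, the blind forecast of 12.0 kcal/mol for the barrier in electronic energy above the reactant at its lowest located minimum at ωB97M-V/def2-TZVP//B3LYP-D3(BJ)/def2-SVP in the gas phase came out 8.0 kcal/mol too low.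

Now we walk through the kinds of energy for this one saddle point. Putting in the zero-point term brings us to a barrier of 19.4 kcal/mol in electronic energy with zero-point energy above the reactant at its lowest located minimum at ωB97M-V/def2-TZVP//B3LYP-D3(BJ)/def2-SVP in the gas phase. Enthalpy is next, with a barrier of 19.2 kcal/mol in enthalpy above the reactant at its lowest located minimum at ωB97M-V/def2-TZVP//B3LYP-D3(BJ)/def2-SVP in the gas phase. Free energy comes as a barrier of 19.7 kcal/mol in free energy (harmonic, 1 atm) above the reactant at its lowest located minimum at ωB97M-V/def2-TZVP//B3LYP-D3(BJ)/def2-SVP in the gas phase. Treating the low modes after Grimme gives a barrier of 19.7 kcal/mol in free energy (low modes after Grimme, 1 atm) above the reactant at its lowest located minimum at ωB97M-V/def2-TZVP//B3LYP-D3(BJ)/def2-SVP in the gas phase.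

The standard state of a free energy for dissolved species fixes the reference concentration to which that free energy refers. Changing the standard state gives a barrier of 19.7 kcal/mol in free energy (harmonic, 1 M) above the reactant at its lowest located minimum at ωB97M-V/def2-TZVP//B3LYP-D3(BJ)/def2-SVP in the gas phase. With the low modes after Grimme on that standard state, we write a barrier of 19.7 kcal/mol in free energy (low modes after Grimme, 1 M) above the reactant at its lowest located minimum at ωB97M-V/def2-TZVP//B3LYP-D3(BJ)/def2-SVP in the gas phase.

Let us keep the geometries and change the method for the energy. On the geometries optimised at B3LYP-D3(BJ)/def2-SVP, the saddle point's and those of the minima on both sides, the barrier in electronic energy above the reactant at its lowest located minimum in the gas phase comes to 12.1 kcal/mol at B3LYP-D3(BJ)/def2-SVP, 19.9 kcal/mol at M06-2X/def2-TZVP, 17.7 kcal/mol at PBE0-D3(BJ)/def2-TZVP, 21.4 kcal/mol at ωB97X-D/def2-TZVP and 20.0 kcal/mol at ωB97M-V/def2-TZVP. We can set each against the geometry's own method. Taking these in turn, from B3LYP-D3(BJ)/def2-SVP to M06-2X/def2-TZVP//B3LYP-D3(BJ)/def2-SVP the barrier, counted from the reactant at its lowest located minimum, rises by 7.8 kcal/mol; both barriers are in electronic energy in the gas phase. In the same comparison, from B3LYP-D3(BJ)/def2-SVP to PBE0-D3(BJ)/def2-TZVP//B3LYP-D3(BJ)/def2-SVP the barrier, counted from the reactant at its lowest located minimum, rises by 5.6 kcal/mol; both barriers are in electronic energy in the gas phase. Lastly, from B3LYP-D3(BJ)/def2-SVP to ωB97X-D/def2-TZVP//B3LYP-D3(BJ)/def2-SVP the barrier, counted from the reactant at its lowest located minimum, rises by 9.3 kcal/mol; both barriers are in electronic energy in the gas phase.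

Where does the step lead?

The path ends at a reaction energy of -12.1 kcal/mol in electronic energy between the minima at the two ends of the path at ωB97M-V/def2-TZVP//B3LYP-D3(BJ)/def2-SVP in the gas phase.

We also note a reaction energy of -15.4 kcal/mol in electronic energy between the minima at the two ends of the path at B3LYP-D3(BJ)/def2-SVP in the gas phase.

We close on a reaction energy of -13.5 kcal/mol in electronic energy between the reactant and the product, each at its lowest located minimum at ωB97M-V/def2-TZVP//B3LYP-D3(BJ)/def2-SVP in the gas phase.

The blind forecast of -15.0 kcal/mol for the reaction energy in electronic energy between the reactant and the product, each at its lowest located minimum at ωB97M-V/def2-TZVP//B3LYP-D3(BJ)/def2-SVP in the gas phase came out 1.5 kcal/mol too low, which counts as a hit.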